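First the neighbours of the moving bond. Here is `c1[cH:1][c:7]([c:9]2c(c1C1CC1)ccc[cH:4]2)-[n:6]1[c:8]([S:10]CC(NS(=O)(c2ccc(cc2)Cl)=O)=O)nn[c:3]1[Br:2]`, compound P, a triazole joined through its ring nitrogen N6 to a naphthalene at C7. Of the four atoms beside the axis of compound P, C3 bears a bromine, C8 bears a sulfur substituent, C1 bears a hydrogen and C9 belongs to a fused ring. Next comes `c1ccc[c:13]2[c:16]([cH:12]cc(C#N)c12)-[n:14]1[c:15]([S:17][C@@H](C)C(OC)=O)nc2[c:11]1ccnc2`, compound Q, an imidazole fused to a pyridine, joined through N14 to a naphthalene at C16. Of the four atoms beside the axis of compound Q, C11 belongs to a fused ring, C15 bears a sulfur substituent, C12 bears a hydrogen and C13 belongs to a fused ring. Alike in both: an azole nitrogen bonded to a naphthalene carbon, a sulfur arm on the azole and, across the bond, a flank with an aromatic hydrogen and a flank at a ring fusion. What differs at the moving part is the remaining azole flank, a halogen in compound P and a fused pyridine ring in compound Q. Each shows a biaryl-type turn through the plane. Farther out, compound P has a chain ending in a sulfonyl amide with a chlorophenyl ring, plus a cyclopropyl group on the naphthalene, while compound Q has a methyl ester chain with a stereocentre, plus a cyano group on the naphthalene. A neural network potential named OrbMol v2 gave both energies and geometries. Now the passage over the top, taking the drawings in order. At the saddle point C8 of compound P faces C1 and C3 faces C9. The angle between the two ring planes of compound P reads 11° in the transition structure, against about 80° in the form it leaves and about 85° in the form it reaches. On the edge where C8 of compound P faces C1, the closest contact at the saddle point is S10···H1 at 2.20 Å. Where C3 of compound P passes C9, the nearest approach is Br2···H4 at 2.43 Å. In the form it leaves the angle C3-N6-C7 of compound P is 129°, at the transition state 136°, in the form it reaches 129°. In the flat form of compound Q C15 lines up with C12, and C11 with C13. The twist of one ring against the other of compound Q goes from about 70° in the form it leaves to 18° at the saddle point and to about 70° in the form it reaches. On the edge where C15 of compound Q faces C12, the closest contact at the transition state is S17···H12 at 2.34 Å. The potential imitates ωB97M-V with def2-TZVPD. Now for the energy profiles. Barriers count from the starting form, in gas-phase electronic energy. The first profile carries a barrier of 37.1 kcal/mol for compound P. One starting conformer of each molecule was followed. The end of compound P lies 2.2 kcal/mol above the start. The same profile also holds a return barrier of compound P of 34.9 kcal/mol. The second profile needs a climb of 28.5 kcal/mol to the saddle point for compound Q. Each molecule has a single computed saddle point here, and more may exist. The end of compound Q lies at 0.1 kcal/mol against the start, which counts as level. The barrier of compound P is 8.6 kcal/mol higher than that of compound Q. Keep the sulfur arms and the far ring groups in view when reading that gap. These are different molecules, so a gap in barrier need not come from the axis alone.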